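`CCC/[C:8](C)=[S+:3]/[O-:5].CC(C)[C:6]#[CH:1]>>CCC[C@@:8]1(C)[S:3][O:5][CH:1]=[C:6]1C(C)C`

`CCC/[C:8](C)=[S+:3]/[O-:5].c1ccc([C:6]#[CH:1])nc1>>CCC[C@:8]1(C)[S:3][O:5][CH:1]=[C:6]1c1ccccn1`

The two reactions drawn here belong to one class: read from left to right, each is a 1,3-dipolar cycloaddition of a sulfine (a thiocarbonyl oxide) to an alkyne.

The sulfine is the same bottle in the isopropyl member and the 2-pyridyl member: C8 carries a propyl chain and a methyl group and is double-bonded to S3, and S3 carries O5. As drawn, S3 has the positive formal charge and O5 the negative one. The alkyne has the same reacting end in both: C1 is the terminal carbon, with its one hydrogen, triple-bonded to C6. Two bonds form, C8-C6 and O5-C1, and they are the same two in both members. Nothing leaves: every atom of the two starting molecules ends up in the product, and no bond is drawn as breaking outright. C8-S3 drops to a single bond, and C6-C1 drops to a double bond. The one thing changed is the group on C6. In the isopropyl member it is an isopropyl group, joined through its central carbon. In the 2-pyridyl member it is a 2-pyridyl group, a six-membered ring holding one nitrogen, joined through the ring carbon next to that nitrogen. Either way, the group sits directly on an atom of the new C8-C6 bond. Each product is an uncharged ring of five atoms, running C8, S3, O5, C1, C6, with the double bond between C1 and C6. C8 is a ring carbon bearing the propyl and methyl groups, and the varied group stays on C6.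

Gaps of 1.0 kcal/mol or less are left uncalled; every barrier below is an electronic energy in the gas phase; one set of geometries, from B3LYP-D3(BJ)/def2-SVP, serves both levels; either member's barrier starts from the separated molecules. The isopropyl member comes to a barrier of 26.9 kcal/mol at M06-2X/def2-TZVP, the 2-pyridyl member to one of 21.3 kcal/mol: the 2-pyridyl member has the lower one, by 5.6 kcal/mol. At ωB97M-V/def2-TZVP the calculation gives 26.1 kcal/mol for the isopropyl member and 20.8 kcal/mol for the 2-pyridyl member, a gap of 5.3 kcal/mol with the 2-pyridyl member as the lower. Going from M06-2X/def2-TZVP to ωB97M-V/def2-TZVP, the barrier of the isopropyl member moves by -0.8 kcal/mol, that of the 2-pyridyl member by -0.5 kcal/mol; taken as the 2-pyridyl member's barrier less the isopropyl member's, the gap is -5.6 kcal/mol at M06-2X/def2-TZVP and -5.3 kcal/mol at ωB97M-V/def2-TZVP, a move of 0.3 kcal/mol. Over 566 counted pairs, made of 461 reactions of this class, 0.6 kcal/mol is the median size of a barrier's move and 0.2 kcal/mol that of a gap's; eight of ten gaps move by 0.5 kcal/mol or less; of the 259 pairs whose gap is called at M06-2X/def2-TZVP, the order is kept at ωB97M-V/def2-TZVP by 251, turned round by none and too close to call for 8; this pair is one of those counted. With a further pair of the class in view, carry the gap over from M06-2X/def2-TZVP to ωB97M-V/def2-TZVP unchanged and allow 0.5 kcal/mol, which covers eight cases of ten; against a gap's 0.2 kcal/mol, a barrier's own median move is 0.6 kcal/mol: twice as much or more; the 0.5 kcal/mol comes from the spread of the gaps' moves and holds nothing of the error of either level. This pair's own move of the gap, 0.3 kcal/mol, lies within the 0.5 kcal/mol of eight in ten; the pair's order holds: the 2-pyridyl member has the lower barrier at M06-2X/def2-TZVP and at ωB97M-V/def2-TZVP.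

How often such an estimate holds was counted on some computed cases of the class; for further cases it may hold less often.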